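`CC(=O)O[C:9](=[CH2:6])[CH2:2][CH2:3][C:4](OC(C)=O)=[CH2:1]`

Let us start at the whiteboard with the ring of six atoms in which the bonds change: C6, C9, C2, C3, C4, C1, and back to C6. Here is the step as drawn: `CC(=O)O[C:9](=[CH2:6])[CH2:2][CH2:3][C:4](OC(C)=O)=[CH2:1]>>CC(=O)O[C:9]([CH2:6][CH2:1][C:4](OC(C)=O)=[CH2:3])=[CH2:2]`. Reading the two sides, we see that C6-C1 forms and C2-C3 breaks. On the same ring, C9-C2 rises to a double bond and C3-C4 rises to a double bond, while C6-C9 drops to a single bond and C4-C1 drops to a single bond. C9 and C4 each carry an acetoxy group on both sides of the arrow. At the saddle point the six atoms lie roughly as in the boat form of cyclohexane.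

The step drawn here, read from left to right, is a Cope rearrangement. The molecules on the two sides of this step are the same, though atoms have changed places: the step is degenerate.

We have one saddle point on the board, and our questions are plain. How high is it? What becomes of that height as we pass from one kind of energy to the next? Where does the step end?

What follows is electronic energy at ωB97M-V/def2-TZVP on geometries from B3LYP-D3(BJ)/def2-SVP in the gas phase, with each barrier counted from the reactant at its lowest located minimum, wherever nothing else is named. For this saddle point the calculation gives a barrier of 47.5 kcal/mol at ωB97M-V/def2-TZVP//B3LYP-D3(BJ)/def2-SVP in the gas phase, in electronic energy, above the reactant at its lowest located minimum.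

Zero-point energy is the vibrational energy that every molecule retains in its lowest vibrational state. Counting that term, we arrive at a barrier of 46.0 kcal/mol at ωB97M-V/def2-TZVP//B3LYP-D3(BJ)/def2-SVP in the gas phase, in electronic energy with zero-point energy, above the reactant at its lowest located minimum. Going from electronic energy to electronic energy with zero-point energy at B3LYP-D3(BJ)/def2-SVP in the gas phase lowers the barrier, counted from the reactant at its lowest located minimum, by 1.5 kcal/mol.

Enthalpy is next on the board, with a barrier of 45.5 kcal/mol at ωB97M-V/def2-TZVP//B3LYP-D3(BJ)/def2-SVP in the gas phase, in enthalpy, above the reactant at its lowest located minimum. Going from electronic energy to enthalpy at B3LYP-D3(BJ)/def2-SVP in the gas phase lowers the barrier, counted from the reactant at its lowest located minimum, by 2.0 kcal/mol.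

Now we write down the free energy, which comes to a barrier of 47.8 kcal/mol at ωB97M-V/def2-TZVP//B3LYP-D3(BJ)/def2-SVP in the gas phase, in free energy (harmonic, 1 atm), above the reactant at its lowest located minimum. Going from electronic energy to free energy (harmonic, 1 atm) at B3LYP-D3(BJ)/def2-SVP in the gas phase moves the barrier, counted from the reactant at its lowest located minimum, by 0.3 kcal/mol: the two values count as about the same.

Our next concern is the low modes, and their treatment after Grimme gives a barrier of 47.1 kcal/mol at ωB97M-V/def2-TZVP//B3LYP-D3(BJ)/def2-SVP in the gas phase, in free energy (low modes after Grimme, 1 atm), above the reactant at its lowest located minimum.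

The standard state is the final thing we vary, and with the Grimme treatment we find a barrier of 47.1 kcal/mol at ωB97M-V/def2-TZVP//B3LYP-D3(BJ)/def2-SVP in the gas phase, in free energy (low modes after Grimme, 1 M), above the reactant at its lowest located minimum. With the harmonic treatment we find a barrier of 47.8 kcal/mol at ωB97M-V/def2-TZVP//B3LYP-D3(BJ)/def2-SVP in the gas phase, in free energy (harmonic, 1 M), above the reactant at its lowest located minimum.

Now for where the step leads. The path closes with a reaction energy of 0.0 kcal/mol at B3LYP-D3(BJ)/def2-SVP in the gas phase, in electronic energy, between the minima at the two ends of the path. It also shows a reaction energy of 0.0 kcal/mol at ωB97M-V/def2-TZVP//B3LYP-D3(BJ)/def2-SVP in the gas phase, in electronic energy, between the minima at the two ends of the path.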